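A: The forecaster had no number of the calculation. It saw only the structures, the bonds that change, the level and the medium. The step is `COC(=O)Cc1cnc[c:5]([N:3]=[N+:4]=[N-:6])[n:1]1>>COC(=O)Cc1cnc[c:5]2[n:3][n:4][n:6][n:1]12`. The step drawn here, read from left to right, is an azide-tetrazole ring closure.

B: What can anyone read off that drawing?

A: The azide chain is attached to C5 through N3, and C5 is bonded to the ring nitrogen N1. The carbon on the other side of N1 carries the ester arm. N1-N6 forms. The product holds a five-membered ring fused to the six-membered one.

B: Then how does one get from a drawing to a barrier?

A: The forecaster reasoned that N1 would use its lone pair to attack N6. It thought the pyrazine ring would make N1 a weak nucleophile. It expected the ester arm to pull away a little more density and to raise the barrier slightly.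

B: Is that the whole cost?

A: The forecaster assumed that the lowest minimum would have the azide turned away from N1. It expected rotation and bending of the azide to add to the bill. The pyrazine ring should also give something up before the new ring could repay it.

B: And the picture of the saddle point itself?

A: The forecaster pictured N1-N6 there as stretched yet clearly engaged. It reasoned that the azide would have to bend substantially while the product bond would still be far from made. It concluded that the saddle point would lie in the middle of the path.

B: Start with the new bond, then. What does the calculation have?

A: The path has a single stage. The optimised structures give an N1-N6 distance of 1.35 Å at the product end of the path and an N1-N6 distance of 1.95 Å at the transition state. The forecast of 1.95 Å for N1-N6 proved exactly right, which counts as a hit.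

B: How high is the climb?

A: The setting, unless another is named: electronic energy, ωB97M-V/def2-TZVP//B3LYP-D3(BJ)/def2-SVP, the gas phase, with a barrier measured from the reactant at its lowest located minimum. The calculation finds a barrier that comes to 21.3 kcal/mol above the reactant at its lowest located minimum, in electronic energy at ωB97M-V/def2-TZVP//B3LYP-D3(BJ)/def2-SVP in the gas phase. The blind forecast of 23.0 kcal/mol for the barrier in electronic energy above the reactant at its lowest located minimum at ωB97M-V/def2-TZVP//B3LYP-D3(BJ)/def2-SVP in the gas phase proved 1.7 kcal/mol too high, which counts as a hit.

B: And the other end of the step?

A: The ring closure comes with a reaction energy that comes to -4.5 kcal/mol between the reactant and the product, each at its lowest located minimum, in electronic energy at ωB97M-V/def2-TZVP//B3LYP-D3(BJ)/def2-SVP in the gas phase.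

B: Now the electrons. How do the bonds stand at the top?

A: By bond order is meant the Wiberg bond order in the IAO basis, by charge the IAO charge, at B3LYP-D3(BJ)/def2-SVP. The saddle point has N1-N6 with a bond order of 0.48 at the transition state, C5-N3 with a bond order of 1.20 and N4-N6 with a bond order of 2.06. N1-N6 has made 39% of its change in bond order.

B: What about the two atoms that join?

A: For the ring nitrogen the calculation has a charge of -0.30 e on N1 at the reactant end of the path and a charge of -0.16 e on N1 at the transition state. For the azide end it has a charge of -0.13 e on N6 at the reactant end of the path and a charge of -0.08 e on N6 at the transition state.

B: So where on the path does the saddle point lie?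

A: The blind forecast that the transition state would be central does not hold: the saddle point is early.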